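`C[C:3](=[O:1])[N-:7][N+:2]#[C:8]c1cccc(C#N)c1`

Which bonds change between which atoms in this step, and how high is its barrier in two kinds of calculation? C3 carries a methyl group and the doubly bonded O1, and C8 carries a phenyl ring with a cyano group in the meta position: `C[C:3](=[O:1])[N-:7][N+:2]#[C:8]c1cccc(C#N)c1>>C[c:3]1[o:1][c:8](-c2cccc(C#N)c2)[n:2][n:7]1`. The step drawn here, read from left to right, is a ring closure of an N-acyl nitrile imine to a 1,3,4-oxadiazole.

The reactant is a single neutral molecule, an open chain with a formal negative charge on N7 and a formal positive charge on N2. N7 is bonded to C3 on one side and to N2 on the other. N2 is joined to C8 by a triple bond, and the only other bond at C8 goes to the phenyl ring. The atoms O1, C3, N7, N2 and C8 form an unbroken chain of bonds, with O1 and C8 at its two ends. The methyl group, the phenyl ring and its cyano group all lie outside that chain.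

The one bond that forms is C8-O1, which joins the two ends of the chain, and no bond breaks. C3-O1 drops to a single bond, N7-C3 rises to a double bond, and C8-N2 drops from a triple to a double bond. The product is a neutral five-membered ring in which O1 now links C3 and C8, the two nitrogens stand side by side, and both formal charges are gone; C3 bears the methyl group and C8 the cyanophenyl group.

Gas phase, electronic energies, barriers from the reactant at its lowest located minimum; the geometries come from B3LYP-D3(BJ)/def2-SVP. Between B3LYP-D3(BJ)/def2-SVP and ωB97M-V/def2-TZVP this step's barrier moves by -1.6 kcal/mol: from 5.7 kcal/mol to 4.1 kcal/mol. That move has a median of -1.6 kcal/mol in its class (97 steps computed alike) and runs from -2.3 kcal/mol to -1.4 kcal/mol in eight of ten: this step lies inside that span. What to allow for on a next step of this class computed alike: 0.7 kcal/mol around the barrier at B3LYP-D3(BJ)/def2-SVP with the class's median added, as in eight of ten or more of these steps. On this step itself 5.7 kcal/mol with the median added gives 4.1 kcal/mol, 0.0 kcal/mol from the 4.1 kcal/mol at ωB97M-V/def2-TZVP: within that allowance; without the median added the miss is 1.6 kcal/mol; this step is one of the 97 steps counted.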